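Each of the two structures consists of aromatic ring systems joined by a single bond. In `c1cc[c:3]2[c:2]([cH:8]ccc2c1)-[c:6]1[n:4]c2n([c:7]1/[CH:1]=N/OCc1cc(Cl)c(cc1)Cl)ccs2`, molecule A, an imidazole ring shares a nitrogen and a carbon with a thiazole ring, and its carbon C6 is bonded to C2 of a naphthalene. A side chain leaves C7 as an oxime ether, running through the imine carbon, which carries H1, to a benzyl group with two chlorines on its ring. In `F[S@OH9](F)(F)(F)(F)c1ccc2c(c1)c1[c:17]([c:14](-[c:11]3[cH:13][nH]n[c:18]3[C:15](F)(F)[F:16])[n:12]2)[C@H:9]2CC[C@@H]1C2`, molecule B, a pyrazole ring is bonded through C11 to C14 of a quinoline. The benzene ring of that quinoline carries a sulfur with five fluorines, and its pyridine ring is fused to a bridged hydrocarbon whose bridgehead carbon, bearing H9, is attached to C17. Both geometries and energies stem from a neural network potential named OrbMol v2. Both axes link a six-membered ring to a five-membered ring, and beside each axis stand a carbon of a fused ring and a nitrogen without a substituent. The step, each time, is a turn about the bond linking two aromatic rings, through the plane. The two differ in the placement of that nitrogen: it lies in the five-membered ring of molecule A and in the six-membered ring of molecule B.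

Of the four atoms beside the axis of molecule A, C3 belongs to a fused ring, C8 bears a hydrogen, C7 bears an alkene or imine carbon and N4 is bare. Going through the plane brings C7 of molecule A past C8 and N4 past C3. Where C7 of molecule A passes C8, the nearest approach is H1···H8 at 1.88 Å. The twist about C6-C2 of molecule A reads 7° in the transition state, against about 50° in the first minimum and about 55° in the second minimum. Values are gas-phase electronic energy, counted from the starting minimum. The passage requires a climb of 7.0 kcal/mol to the saddle point for molecule A. Each barrier comes from one starting conformer only. The end minus the start of molecule A is 0.2 kcal/mol, too little to call one the lower. The potential was fitted to ωB97M-V with def2-TZVPD.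

In the pyrazole ring, the nitrogen bearing hydrogen is bonded to C13, and the other ring nitrogen to C18. Next to the axis of molecule B, C17 belongs to a fused ring, N12 is bare, C18 bears a trifluoromethyl group and C13 bears a hydrogen. That hydrogen is H13, and F16 is one of the fluorines on C15. At the transition state C18 of molecule B faces N12 and C13 faces C17. Where C18 of molecule B passes N12, the nearest approach is F16···N12 at 2.85 Å, and where C13 of molecule B passes C17, H13···H9 closes to 1.94 Å in the transition state. The twist of one ring against the other of molecule B is about 35° in the first minimum, 6° at the saddle point and about 45° in the second minimum. The torsion C18-C11-C14-C17 of molecule B is -174° in the transition state. The group joined through C15-C18 of molecule B turns as well. C11-C14 of molecule B keeps the value 1.47 Å from start to end. The path crosses a saddle point 2.0 kcal/mol above the start for molecule B. End minus start of molecule B is 0.3 kcal/mol, too little to call one the lower. A single transition state was computed for each molecule, and others may exist. The two climbs can now be set side by side on the common scale. The barrier of molecule A is 5.0 kcal/mol higher than that of molecule B. The thiazole ring, the benzyl group and the sulfur with its fluorines lie away from the moving bonds. These molecules differ in more than the groups next to the axis.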